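Question: in the rearrangement `C=[C:1](N)[C:5](C)(C(O)[CH:8]=[O:4])[OH:2]>>C=[C:1](N)[CH:8](C(O)[C:5](C)=[O:2])[OH:4]`, how high is the barrier, what does the transition state look like, and how did a blind forecast fare against the calculation on each point?

The forecaster could see the two drawn structures, the list of bonds that change, and the level and medium that were asked for; it could see no energy, no distance and no bond order. The structures themselves say this much. In `C=[C:1](N)[C:5](C)([OH:2])C(O)[CH:8]=[O:4]` the amino-substituted vinyl carbon C1 is bonded to C5, which also carries a methyl group and the hydroxyl group made of O2 and H2. One carbon further along the chain stands the aldehyde group with C8 and O4. On the way to `C=[C:1](N)[CH:8]([OH:4])C(O)[C:5](C)=[O:2]` the bond C5-C1 breaks and the bond C8-C1 forms. The bond O2-H2 breaks and the bond O4-H2 forms. The bond C5-O2 rises to a double bond, and the bond C8-O4 drops to a single bond. The atoms C1, C5, O2, H2, O4 and C8 make up a ring of six atoms.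

The forecaster reasoned that this ring would let the carbon shift and the proton transfer happen in one motion. It reasoned that the amino group on C1 should steady the negative charge building on the migrating carbon, so that the barrier should come below that of a plain alkyl shift. The forecaster thought that breaking one carbon-carbon bond while making another in a cyclic array should still be costly, with no solvent that could help the proton across. The forecaster argued that trading an aldehyde and a tertiary alcohol for a ketone and a secondary alcohol should release some energy, so that the transition state should be central. From that position it expected the new carbon-carbon bond to be clearly partial, and it expected the proton to be shared between the two oxygen atoms with the old oxygen-hydrogen bond only moderately stretched.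

Now the calculation, geometry to begin with. The saddle point has C8-C1 at 1.98 Å and O4-H2 at 1.41 Å and C5-C1 at 2.12 Å and O2-H2 at 1.08 Å at the transition state. For reference, the calculation gives a C5-C1 distance of 1.54 Å at the reactant end of the path and an O2-H2 distance of 0.97 Å. It also gives a C8-C1 distance of 1.53 Å at the product end of the path and an O4-H2 distance of 0.97 Å. To follow the bonding, a convention is needed: the charges are IAO charges and the bond orders are of Wiberg's kind, in the IAO basis, at B3LYP-D3(BJ)/def2-SVP. For the carbon pair, C5-C1 has made 62% of its change in bond order at the transition state, and C8-C1 has made 48% of its change in bond order. For the proton, O2-H2 and O4-H2 are about equally far along at the transition state, and O2-H2 has made 31% of its change in bond order at the transition state. Over all of them, on average the four forming and breaking bonds stand at 43% of their change in bond order. The calculation gives a synchronicity of 0.81 at the transition state, and the path runs in one stage. The vibration that carries the molecule over the saddle point has a single imaginary frequency of 757i cm-1, and of the stretching of the four forming and breaking bonds in the imaginary mode, O4-H2 makes up 53%.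

The energies need their convention too: the level is ωB97M-V/def2-TZVP//B3LYP-D3(BJ)/def2-SVP in the gas phase and the energies are given in electronic energy, unless something else is named; a barrier is counted from the minimum at the reactant end of the path. The climb comes out as a barrier of 60.3 kcal/mol in electronic energy above the minimum at the reactant end of the path at ωB97M-V/def2-TZVP//B3LYP-D3(BJ)/def2-SVP in the gas phase. Across the three functionals, the same saddle point gives a barrier in electronic energy above the minimum at the reactant end of the path in the gas phase of 55.4 kcal/mol at B3LYP-D3(BJ)/def2-SVP, 59.7 kcal/mol at M06-2X/def2-TZVP and 60.3 kcal/mol at ωB97M-V/def2-TZVP. From one end of the path to the other the calculation gives a reaction energy of -3.7 kcal/mol in electronic energy between the minima at the two ends of the path at ωB97M-V/def2-TZVP//B3LYP-D3(BJ)/def2-SVP in the gas phase.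

The verdicts follow item by item. On the position of the saddle point: the blind forecast that the transition state would be central holds: the saddle point is central. On the new carbon-carbon bond: the blind forecast of 2.10 Å for C8-C1 at the transition state came out 0.12 Å too long, which counts as a hit. On the old oxygen-hydrogen bond: the forecast of 1.15 Å for O2-H2 came out 0.07 Å too long, which counts as a hit. On the barrier: the blind forecast of 38.0 kcal/mol for the barrier in electronic energy above the minimum at the reactant end of the path at ωB97M-V/def2-TZVP//B3LYP-D3(BJ)/def2-SVP in the gas phase came out 22.3 kcal/mol too low.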